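We begin with what the forecaster could see, and what not. It has the drawn structures in front of it and the list of bonds that change, and it has no energy and no length from the calculation. Let us put the same drawing on the board: `O=C1C(=CC(=O)c2[c:9](OC)[cH:6][cH:8][cH:7]c21)Nc1ccccc1.F[C:3](F)F>>C1(C=C(Nc2ccccc2)C(C2[CH:7]=[CH:8][C@@H:6]([C:3](F)(F)F)[C:9](OC)C=21)=O)=O`. What happens here is an addition of a small carbon radical to a carbon of a six-membered aromatic ring.

We read the left side together. The substrate has two fused six-membered rings: one carries the methoxy group on C9, and the other holds two carbonyl groups and the phenylamino group. C6 is bonded to C9 and to C8, and C8 is bonded to C7. The trifluoromethyl radical brings C3 with its three fluorines. On the right, C6 carries a hydrogen and the trifluoromethyl group, and the unpaired electron is drawn on C9. Exactly one bond forms, C6-C3, and none breaks. C9-C6 and C6-C8 drop to single bonds, and C8-C7 becomes a double bond.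

What would someone with only this drawing say? The forecaster reasoned that the trifluoromethyl radical is strongly electrophilic. It reasoned that such a radical adds to arene rings with ease. It expected the methoxy group to help polar matching at C6. It expected the carbonyl groups to counteract this somewhat. The forecaster thought that the unpaired electron would spread from C9 into the carbonyl system. It reasoned that the entropy lost when two molecules become one should dominate the free energy barrier. The forecaster reasoned that a strongly exothermic step should have an early transition state. It expected C6-C3 to remain stretched there, with the final bond some distance off.

Now we turn to the right side of the board. For the energies, values are gas-phase free energy (298 K and 1 atm, low modes treated after Grimme), counted from the separate molecules. The source of energies and geometries is OrbMol v2, which is a neural network potential.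

How high is the step? We write down a barrier that comes to 14.5 kcal/mol. The blind guess of 10.5 kcal/mol for the barrier turned out 4.0 kcal/mol too low. Across the two sides we note a -13.6 kcal/mol reaction energy between the separate, relaxed molecules of the two sides. The path began from a single starting conformer.

Next come the ring bonds, in three columns. The left column has a C9-C6 separation of 1.40 Å at the path's reactant end, C6-C8 measuring 1.38 Å at the reactant end of the path and C8-C7 measuring 1.38 Å at the reactant end of the path. The middle column has a C9-C6 length of 1.42 Å in the transition structure, C6-C8 measuring 1.41 Å at the transition state and C8-C7 measuring 1.37 Å at the saddle point. The right column has a C9-C6 separation of 1.51 Å at the path's end, C6-C8 measuring 1.50 Å at the path's end and C8-C7 measuring 1.34 Å at the path's end.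

That leaves the new bond. The board shows a C6-C3 separation of 1.54 Å in the path's last minimum, and beside it we set C6-C3 measuring 2.26 Å at the transition state. The guess of 2.35 Å for C6-C3 ended up 0.09 Å too long. The potential approximates ωB97M-V/def2-TZVPD. The energy of the separated reactants was raised by four tenths of a kcal/mol, a shift fitted to DFT on related steps.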